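Bonds to make and break, read off `[H]/N=C(C)/[N+:9](C)=[C-:6]/[H].[CH4:2]>>[H]/N=C(\C)[N:9](C)[CH2:6][CH3:2]`: C6-H2 and C6-C2 to make, C2-H2 to break. Its class: steps of two public data sets, computed anew, in which bonds between the same elements form, break and change their order in the same pattern.

Now the partners. The open-chain partner, `[H]/[C-:6]=[N+:9](C)/C(C)=N/[H]`, is neutral overall: it carries a formal plus on N9 and a formal minus on C6, and a drawn double bond joins those two atoms. C6 is a terminal carbon that bears one hydrogen and has N9 as its one heavy neighbour. N9 carries a methyl group and a carbon that holds a methyl group of its own and a double bond to a nitrogen with one hydrogen. None of those groups has a bond on the list of changes. The other partner, `[CH4:2]`, is methane: C2 with four hydrogens, one of them H2, and nothing but hydrogen on that carbon.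

In the step, H2 is taken off C2 and placed on C6, and C2 itself is attached to C6 as well. C2-H2 breaks, C6-H2 forms and C6-C2 forms, which puts both new bonds on C6. C6-N9 drops to a single bond. At the saddle point C6, H2 and C2 form a ring of three atoms, and C6-N9 lies outside that ring.

The product, `[H]/N=C(\C)[N:9](C)[CH2:6][CH3:2]`, is new by its ethyl group on N9: C6 now bears two hydrogens, the former H2 among them, and the methyl group made from C2, while N9 is neutral, with three single bonds to carbon.

On geometries from B3LYP-D3(BJ)/def2-SVP throughout: electronic energies in the gas phase, with barriers from the separated molecules. +1.0 kcal/mol: by so much this step's barrier moves from M06-2X/def2-TZVP, 26.5 kcal/mol, to ωB97M-V/def2-TZVP, 27.5 kcal/mol. Eight of ten of the 48 steps of its class computed alike show a move between +0.1 kcal/mol and +1.9 kcal/mol, with a median of +1.0 kcal/mol: this step lies inside that span. The barrier at M06-2X/def2-TZVP with the class's median added came within 0.9 kcal/mol of the barrier at ωB97M-V/def2-TZVP in eight of ten or more of these steps: allow for as much on a next step of the class. For this step the sum is 27.5 kcal/mol and the barrier at ωB97M-V/def2-TZVP 27.5 kcal/mol: 0.0 kcal/mol apart, within the allowance; without the median added the miss is 1.0 kcal/mol; this step is itself among the 48 steps counted.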